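`COC/[CH:2]=[CH:6]/[CH2:7][CH2:8]/[CH:1]=[CH:4]/C`

The ring of atoms in which the bonds change, six of them at the saddle point and lying as a boat, runs through C2, C6, C7, C8, C1 and C4 in `COC/[CH:2]=[CH:6]/[CH2:7][CH2:8]/[CH:1]=[CH:4]/C>>COC[C@H:2]([C@H:4](C)[CH:1]=[CH2:8])[CH:6]=[CH2:7]`.

The step drawn here, read from left to right, is a Cope rearrangement.

What is the starting molecule? It is an open chain with two carbon-carbon double bonds, C6-C2 and C4-C1, both drawn trans. The methylene carbons C7 and C8 are bonded to each other and link the two double bonds.

What sits at the reacting atoms? C2 bears a methoxymethyl group and C4 a methyl group; C6 and C1 each bear one hydrogen.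

Which bonds change? C4-C2 forms and C8-C7 breaks. C6-C2 drops to a single bond while C7-C6 rises to a double bond. On the other side, C4-C1 drops to a single bond while C1-C8 rises to a double bond.

What is new in the product? The chain now has its central bond between C2 and C4, and both of these carbons are stereocentres as drawn. C2 now bears a vinyl group made of C6 and C7, and C4 one made of C1 and C8.

One level throughout, B3LYP-D3(BJ)/def2-SVP, gas phase, geometries and harmonic frequencies included; in this class one molecule passes through the saddle point; each barrier is taken from the reactant at its lowest located minimum.

The zero-point energy is the vibrational energy left at absolute zero; the saddle point's share less the starting point's is added to the electronic barrier.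

This step's barrier goes from 41.9 kcal/mol in electronic energy to 40.5 kcal/mol with zero-point energy: by -1.4 kcal/mol.

In the 506 steps counted for this class the median correction is -1.1 kcal/mol, four in five from -1.5 kcal/mol to -0.5 kcal/mol; this step's correction lies inside that range.

A margin of 0.6 kcal/mol around the electronic barrier less 1.1 kcal/mol took in at least four in five of these steps: keep it for a further step.

Checked on this step itself: 40.8 kcal/mol from the rule, 40.5 kcal/mol from the calculation, a distance of 0.3 kcal/mol, inside the margin. With the geometries unchanged, a better level, ωB97M-V/def2-TZVP, gives this step an electronic barrier of 49.8 kcal/mol.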